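Look at what is drawn. The azide `N#Cc1ccc([N:5]=[N+:6]=[N-:2])cc1` has a cyano group on the ring, para to the azide nitrogen N5, and it is the same in both reactions. The alkyne partner changes: `C#CC1CC1` in the cyclopropyl member, `C#COCC` in the ethoxy member. Written out with their labels, the two reactions are `N#Cc1ccc([N:5]=[N+:6]=[N-:2])cc1.C1CC1[C:9]#[CH:8]>>N#Cc1ccc(-[n:5]2[n:6][n:2][c:9](C3CC3)[cH:8]2)cc1` and `N#Cc1ccc([N:5]=[N+:6]=[N-:2])cc1.CCO[C:9]#[CH:8]>>CCO[c:9]1[n:2][n:6][n:5](-c2ccc(C#N)cc2)[cH:8]1`. Two bonds form, N5-C8 and N2-C9, and a ring closes. C8 is the terminal alkyne carbon and keeps its hydrogen. C9 carries the group that varies: a cyclopropyl ring joined through carbon in one case, an ethoxy group joined through oxygen in the other. The change sits directly on an atom that takes a new bond.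

From the structures alone, one would expect the cyano group to drain electron density from the azide and to lower its accepting orbital. The forecaster reasoned that the deciding interaction would run from the filled orbital of the alkyne to the empty orbital of the azide. It expected the oxygen lone pair of the ethoxy group to push density onto C8 and to raise the donor orbital of the alkyne. It thought that orbital would sit mainly on C8, and, mistakenly, that the accepting orbital of the azide would be largest at N5; an azide's accepting orbital is in fact larger at the terminal nitrogen, here N2. It expected the cyclopropyl group to be only a mild donor, with the partners bending further before bonding set in. It concluded that the ethoxy member would have the clearly lower barrier, and it guessed a definite size for the gap.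

The level is ωB97M-V/def2-TZVP//B3LYP-D3(BJ)/def2-SVP in the gas phase, the energies are given in electronic energy and a barrier is counted from the separated molecules, unless something else is named. The blind forecast that the ethoxy member would have the lower barrier does not hold: the barrier in electronic energy above the separated molecules at ωB97M-V/def2-TZVP//B3LYP-D3(BJ)/def2-SVP in the gas phase for the ethoxy member, 22.5 kcal/mol, is higher than that for the cyclopropyl member, 20.0 kcal/mol. On the size of the gap, the blind forecast of 3.0 kcal/mol for the gap by which the ethoxy member would lie below the other, both barriers taken in electronic energy above the separated molecules at ωB97M-V/def2-TZVP//B3LYP-D3(BJ)/def2-SVP in the gas phase, came out 5.5 kcal/mol too large. Going from one member to the other, the barrier in electronic energy above the separated molecules at ωB97M-V/def2-TZVP//B3LYP-D3(BJ)/def2-SVP in the gas phase of the ethoxy member lies 2.5 kcal/mol above that of the cyclopropyl member.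

The group sits on C9. The bond to look at then is N2-C9, the new bond at that carbon. In the optimised structures, N2-C9 at the transition state of the cyclopropyl member, 2.14 Å, is shorter than that bond at the transition state of the ethoxy member, 2.24 Å. The other new bond is N5-C8, and each reaction can now be read on its own. N5-C8 at the transition state of the cyclopropyl member, 2.23 Å, is longer than N2-C9, 2.14 Å. N5-C8 at the transition state of the ethoxy member, 2.23 Å, and N2-C9, 2.24 Å, are about the same.

By bond order is meant the Wiberg bond order in the IAO basis, at B3LYP-D3(BJ)/def2-SVP. As for progress along these two bonds, N2-C9 and N5-C8 are about equally far along at the transition state of the cyclopropyl member, and N5-C8 and N2-C9 are about equally far along at the transition state of the ethoxy member. Across the pair, the transition state is early in both members. The two members are about the same in the N5-C8 distance, the mean share of their change in bond order that the two forming bonds have made and the synchronicity, all at the transition state.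

At the product end of the step, the reaction energy in electronic energy between the separate, relaxed molecules of the two sides at ωB97M-V/def2-TZVP//B3LYP-D3(BJ)/def2-SVP in the gas phase for the cyclopropyl member, -71.6 kcal/mol, is higher than that for the ethoxy member, -78.3 kcal/mol. For the barriers at the level of the geometries, the barrier in electronic energy above the separated molecules at B3LYP-D3(BJ)/def2-SVP in the gas phase for the ethoxy member, 15.3 kcal/mol, is higher than that for the cyclopropyl member, 14.2 kcal/mol.

Does the N2-C9 distance at the transition state go along with the barrier in this pair?

In this pair the lower barrier in electronic energy above the separated molecules at ωB97M-V/def2-TZVP//B3LYP-D3(BJ)/def2-SVP in the gas phase goes with the shorter N2-C9 distance at the transition state.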